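Student: How high is the barrier of this step, and how far does the number differ from level to level?

Tutor: Look at the bonds in `O=C(C(F)(F)F)[C:7]#[N+:6][S-:2].C[C:8](C)=[N:3]C(F)(F)F>>C[C:8]1(C)[C:7](C(=O)C(F)(F)F)=[N:6][S:2][N:3]1C(F)(F)F`: C7-C8 and S2-N3 have to be made. On the left, C7 is triply bonded to N6, and N6 carries S2. N6 has a formal positive charge and S2 a formal negative one. C7 also bears a carbonyl group with a trifluoromethyl group on it. In the other partner, C8 bears two methyl groups and is doubly bonded to N3, which bears a trifluoromethyl group. As drawn, C8-N3 drops to a single bond, and C7-N6, triple on the left, stands as a double bond on the right. Count round the product: C7, N6 and S2 supply three ring atoms, C8 and N3 supply two, so a five-membered ring closes.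

The step drawn here, read from left to right, is a 1,3-dipolar cycloaddition of a nitrile sulfide to an imine. This way round is one of two ways in which these two partners could add; calculation alone does not settle which way such partners take in an experiment.

What stands open? How high does the saddle point lie above the two separated molecules, and how far does that height differ from one level to another? What is the energy of the whole step?

The saddle point and the minima on both sides were optimised at B3LYP-D3(BJ)/def2-SVP, and every other level here is a single-point energy on those structures. The setting, unless another is named: electronic energy, B3LYP-D3(BJ)/def2-SVP, the gas phase, with a barrier measured from the separated molecules. The step faces a barrier of 9.1 kcal/mol above the separated molecules, in electronic energy at B3LYP-D3(BJ)/def2-SVP in the gas phase. Next comes the same functional and basis set with the dispersion term left off. That single point yields a barrier of 19.7 kcal/mol above the separated molecules, in electronic energy at B3LYP/def2-SVP//B3LYP-D3(BJ)/def2-SVP in the gas phase. Then the name changes in both halves, functional and basis set. Here the step faces a barrier of 13.5 kcal/mol above the separated molecules, in electronic energy at ωB97M-V/def2-TZVP//B3LYP-D3(BJ)/def2-SVP in the gas phase.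

Now the other end of the path, the product against the reactants, in the same order of levels. The calculation arrives at a -29.2 kcal/mol reaction energy between the separate, relaxed molecules of the two sides, in electronic energy at B3LYP-D3(BJ)/def2-SVP in the gas phase. With the dispersion term left off, the entry is a -18.3 kcal/mol reaction energy between the separate, relaxed molecules of the two sides, in electronic energy at B3LYP/def2-SVP//B3LYP-D3(BJ)/def2-SVP in the gas phase. Last of the three stands a -39.5 kcal/mol reaction energy between the separate, relaxed molecules of the two sides, in electronic energy at ωB97M-V/def2-TZVP//B3LYP-D3(BJ)/def2-SVP in the gas phase.

How far do the barriers lie from the geometry's own level? At B3LYP-D3(BJ)/def2-SVP, in electronic energy, the D3(BJ) dispersion term lowers the barrier, counted from the separated molecules, by 10.6 kcal/mol. Then, for the change of both functional and basis set, in electronic energy in the gas phase, the change from B3LYP-D3(BJ)/def2-SVP to ωB97M-V/def2-TZVP//B3LYP-D3(BJ)/def2-SVP raises the barrier, counted from the separated molecules, by 4.4 kcal/mol.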